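`N/[CH:1]=[C:9](\N)C[CH:7]=[O:8]`

The bonds change within a ring of four atoms at the saddle point: C9, C1, O8 and C7. In the reactant `N/[CH:1]=[C:9](\N)C[CH:7]=[O:8]` these atoms belong to two separate double bonds of one chain. C1 and C9 are the two alkene carbons, each bearing an amino group. C7 and O8 are the aldehyde group, and a single methylene carbon links C7 to C9. The product `N[C@@H:1]1[O:8][C@H:7]2C[C@:9]21N` is bicyclic. C9-C7 forms, and with the methylene carbon it closes a three-membered carbon ring. C1-O8 forms, and it closes a four-membered ring that contains the oxygen. C9-C1 drops to a single bond, and C7-O8 drops to a single bond. The whole change, written with labels, is `N/[CH:1]=[C:9](\N)C[CH:7]=[O:8]>>N[C@@H:1]1[O:8][C@H:7]2C[C@:9]21N`.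

The saddle point and the minima on both sides of it were optimised at B3LYP-D3(BJ)/def2-SVP in the gas phase. The other levels enter as single points on those geometries. Two questions are open. How high is the climb from the open chain to the four-atom ring of reacting atoms? How much does that number move when the level is changed while the geometries stay as they are?

A convention comes before any energy: barriers are counted from the minimum at the reactant end of the path; unless something else is named they are given in electronic energy, in the gas phase, at B3LYP-D3(BJ)/def2-SVP. With the geometry's own level, the calculation gives a barrier of 54.9 kcal/mol in electronic energy above the minimum at the reactant end of the path at B3LYP-D3(BJ)/def2-SVP in the gas phase. Taken through the other levels one functional after another, on the geometries optimised at B3LYP-D3(BJ)/def2-SVP, the saddle point's and those of the minima on both sides, the barrier in electronic energy above the minimum at the reactant end of the path in the gas phase comes to 55.4 kcal/mol at B3LYP/def2-SVP, 53.6 kcal/mol at M06-2X/def2-TZVP, 53.2 kcal/mol at ωB97M-V/def2-TZVP and 54.9 kcal/mol at B3LYP-D3(BJ)/def2-SVP.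

The reaction energies are a separate matter. The calculation gives a reaction energy of 33.3 kcal/mol in electronic energy between the minima at the two ends of the path at B3LYP-D3(BJ)/def2-SVP in the gas phase. With the same functional and the dispersion term left out it gives a reaction energy of 33.2 kcal/mol in electronic energy between the minima at the two ends of the path at B3LYP/def2-SVP//B3LYP-D3(BJ)/def2-SVP in the gas phase. The next functional gives a reaction energy of 27.8 kcal/mol in electronic energy between the minima at the two ends of the path at M06-2X/def2-TZVP//B3LYP-D3(BJ)/def2-SVP in the gas phase. The remaining one gives a reaction energy of 28.6 kcal/mol in electronic energy between the minima at the two ends of the path at ωB97M-V/def2-TZVP//B3LYP-D3(BJ)/def2-SVP in the gas phase.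

There remain the shifts of the barrier against the geometry's own level, in the same order of levels. According to the calculation, going from B3LYP-D3(BJ)/def2-SVP to B3LYP/def2-SVP//B3LYP-D3(BJ)/def2-SVP, in electronic energy in the gas phase, moves the barrier, counted from the minimum at the reactant end of the path, by 0.5 kcal/mol, which counts as about the same. For the second functional, going from B3LYP-D3(BJ)/def2-SVP to M06-2X/def2-TZVP//B3LYP-D3(BJ)/def2-SVP, in electronic energy in the gas phase, lowers the barrier, counted from the minimum at the reactant end of the path, by 1.3 kcal/mol. For the third, going from B3LYP-D3(BJ)/def2-SVP to ωB97M-V/def2-TZVP//B3LYP-D3(BJ)/def2-SVP, in electronic energy in the gas phase, lowers the barrier, counted from the minimum at the reactant end of the path, by 1.8 kcal/mol.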